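`N#C[C@H:6]1[C:2](=O)[CH:5]=[C:8]1c1ccoc1`

What has to be made and broken at C2-C6, C2-C5, C5-C8 and C8-C6 in the step `N#C[C@H:6]1[C:2](=O)[CH:5]=[C:8]1c1ccoc1>>N#C/[CH:6]=[C:8](/c1ccoc1)[CH:5]=[C:2]=O`? The step drawn here, read from left to right, is an electrocyclic ring opening of a cyclobutenone to a vinylketene. C2-C6 breaks, and no pair of atoms that stood apart in the reactant becomes bonded. The reactant is a four-membered all-carbon ring carrying a ketone and one ring double bond. C2 is its ketone carbon, C5 bears one hydrogen and is double-bonded to C8, C8 bears a furan ring attached through a carbon that is not adjacent to the furan oxygen, and C6 is a stereocentre with the cyano group and one hydrogen. The product is the open-chain vinylketene, whose chain runs from the ketene oxygen through C2, C5, C8 and C6 to the cyano group. C2-C5 rises to a double bond, and C2 becomes the central carbon of the ketene. C5-C8 drops to a single bond. C8-C6 rises to a double bond. On that bond the drawing places the cyano group trans to the furan ring, and C6 is no longer a stereocentre. Only the level of the energy changes: the geometries are those of B3LYP-D3(BJ)/def2-SVP; electronic energies in the gas phase are used throughout; each reaction energy is taken between the minima at the two ends of the path. From M06-2X/def2-TZVP to ωB97M-V/def2-TZVP this step's reaction energy goes from -4.4 kcal/mol to -2.2 kcal/mol; the shift is +2.2 kcal/mol. Within the class, over 127 counted steps, the median shift is +2.6 kcal/mol, with eight of ten between +2.1 kcal/mol and +3.4 kcal/mol; this step is among those counted and lies inside that span. Given a further step of the class, add 2.6 kcal/mol to its reaction energy at M06-2X/def2-TZVP to estimate the one at ωB97M-V/def2-TZVP, with a margin of 0.8 kcal/mol, that span's farthest reach from its median; such a margin covers the move from one level to the other and says nothing of the error left at the second. This step by the rule: -4.4 kcal/mol plus 2.6 kcal/mol comes to -1.8 kcal/mol, where ωB97M-V/def2-TZVP gives -2.2 kcal/mol, a gap of 0.4 kcal/mol, inside the margin.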